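`CC(C)c1cc[n:9]cc1.[CH2:3]1[O:7][O:4]1`

When a pyridine with an isopropyl group meets a three-membered ring holding two oxygens, which bonds change, and how high is the climb?

Let us begin with what the drawing gives you. N9 is the ring nitrogen of the pyridine. A ring carbon stands on each side of it, and the isopropyl group sits on the ring carbon opposite N9. The partner is a three-membered ring of C3, O7 and O4. C3 is a methylene carbon bonded to both oxygens and carries only hydrogens besides them, and O7 and O4 are bonded to each other. The whole step is drawn as `CC(C)c1cc[n:9]cc1.[CH2:3]1[O:7][O:4]1>>CC(C)c1cc[n+:9]([O-:7])cc1.[CH2:3]=[O:4]`. The step drawn here, read from left to right, is an oxidation of a pyridine at nitrogen to its N-oxide by a dioxirane. Read the two sides against each other: N9-O7 forms, O7-O4 breaks, O7-C3 breaks, and O4-C3 rises to a double bond.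

Before any numbers, here is what a forecaster expected from the structures alone. The forecaster reasoned that the lone pair of N9 should attack O7 along the extension of the O7-O4 bond. The forecaster expected O7-O4 to break before O7-C3. O4 would reorganize into a carbonyl only when the oxygen-oxygen bond was essentially gone. The path should therefore run in two stages under one barrier: oxygen-oxygen rupture through the transition state, then carbon-oxygen rupture. The forecaster judged the oxygen-oxygen bond weak and the pyridine nitrogen a good lone-pair donor. It concluded that the transition state should be early. The forecaster inferred the height of the barrier from the same two features.

Now to the calculation. The setting, unless another is named: electronic energy, B3LYP-D3(BJ)/def2-SVP, the gas phase, with a barrier measured from the complex of the two partners. The bond orders are of Wiberg's kind, in the IAO basis. Look at N9 and the two bonds at O7: 1% of the way along the stretch of the path in which the bonds change, the electronic energy at B3LYP-D3(BJ)/def2-SVP in the gas phase lies 7.8 kcal/mol above the complex of the two partners; N9-O7 measures 2.23 Å (bond order 0.09), O7-O4 measures 1.55 Å (0.88), O7-C3 measures 1.37 Å (0.97).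

Where along the path does the transition state lie? The transition state lies at 45% of the stretch of the path in which the bonds change. For the climb to this point, the calculation gives a barrier that comes to 24.3 kcal/mol above the complex of the two partners, in electronic energy at ωB97M-V/def2-TZVP//B3LYP-D3(BJ)/def2-SVP in the gas phase. The path itself has a barrier that comes to 15.8 kcal/mol above the complex of the two partners, in electronic energy at B3LYP-D3(BJ)/def2-SVP in the gas phase. The blind forecast of 14.0 kcal/mol for the barrier in electronic energy above the complex of the two partners at B3LYP-D3(BJ)/def2-SVP in the gas phase was 1.8 kcal/mol too low, which counts as a hit.

Do the bonds change together or one after the other? The blind forecast that O7-O4 would change before O7-C3 along the path holds: along the path O7-O4 changes before O7-C3. Seen bond by bond, O7-O4 reaches half of its change at 41% of the stretch of the path in which the bonds change, and O7-C3 reaches half of its change at 69% of that stretch.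

How far have the bonds come at the transition state? The blind forecast that the transition state would be early holds: early or late is judged here by the bond orders: on average the three forming and breaking bonds have come 37% of their way at the transition state (early under 40%, late over 60%), which makes it early; the place on the way, in per cent of the stretch, is a second measure.

Does the path run as one stage or two? The blind forecast that the path would run in two stages does not hold: the path runs in one stage.

Now the same three bonds, N9-O7, O7-O4 and O7-C3, at the next point: 49% of the way along the stretch of the path in which the bonds change, the electronic energy at B3LYP-D3(BJ)/def2-SVP in the gas phase lies 15.5 kcal/mol above the complex of the two partners; N9-O7 measures 1.73 Å (bond order 0.57), O7-O4 measures 1.98 Å (0.39), O7-C3 measures 1.47 Å (0.80). At 49% of that stretch the path is not yet at its end: the energy there lies 52.1 kcal/mol above the minimum at the product end of the path. The step has a reaction energy of -36.6 kcal/mol between the minima at the two ends of the path, in electronic energy at B3LYP-D3(BJ)/def2-SVP in the gas phase.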